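Take the bonds that have to be made and broken in `C1=C(N([C:6](=[O:9])[O:4][C:8]([CH3:2])(C)C)CC(O)=O)C(C(C(C)(C)C)=CC1=O)=O>>[CH2:2]=[C:8](C)C.C1=C(C(C(C(C)(C)C)=CC1=O)=O)N([C:6]([OH:9])=[O:4])CC(=O)O`: O9-H2 forms, and C8-O4 and C2-H2 break. The drawing shows a loss of isobutene from a tert-butyl carbamate. What else changes as drawn? C6-O9 becomes a single bond, O4-C6 turns into a double bond and C8-C2 becomes double.

Which groups sit on these atoms? C8 carries two methyl groups beside O4 and C2. C6 bears O4, O9 and the carbamate nitrogen. H2 is on C2 in the reactant and on O9 in the product. The carbamate nitrogen also carries a carboxymethyl group and a ring of six carbons with two ketone groups and a tert-butyl group.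

What do you want to know now? How far has each bond changed at the saddle point, and does the hydrogen stand nearer to C2 or to O9? Look at the two bonds that break: the calculation shows C8-O4 of length 1.47 Å at the start of the path and a C2-H2 distance of 1.09 Å at the start of the path. And at the transition state? The computed structure shows lengths of 1.42 Å for O9-H2 and 2.22 Å for C8-O4 and 1.25 Å for C2-H2 in the transition structure. What does the new bond look like in the product? It shows O9-H2 at 0.98 Å in the path's last minimum.

Now the bond orders. The Wiberg bond orders stem from GFN2-xTB. For the two bonds that break, you read a C8-O4 bond order of 0.18 at the transition state and a C2-H2 bond order of 0.55. Beside these stands an O9-H2 bond order of 0.27. Around C6 and along C8-C2 you find a C6-O9 bond order of 1.36, an O4-C6 bond order of 1.47 and a C8-C2 bond order of 1.36.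

How large is the barrier? Gas-phase free energy (1 atm, 298 K, Grimme's treatment of low modes) is meant, counted from the minimum on the reactant side. Both geometries and energies are those of OrbMol v2, which is a neural network potential. The potential aims to copy ωB97M-V in def2-TZVPD. A small network trained on like steps at the potential's target DFT level corrected each electronic energy. For this step the computation shows a barrier of 34.8 kcal/mol. And where does the step finish? You read off an 8.8 kcal/mol reaction energy between the two end minima, where the products remain together as one complex. The barrier is that of a single starting conformer. Thermal terms stem from the uncorrected potential.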